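Before any number existed, the forecaster had the drawn structures, the bonds that change, the level, the medium and the question asked. What it could not see was any result of the calculation: no energy, no distance, no bond order. The reaction as drawn is `CC/[CH:7]=[N+:4](/C)[CH2-:6].C/[CH:9]=[CH:8]/C(F)(F)F>>CC[C@@H:7]1[N:4](C)[CH2:6][C@@H:9](C)[C@@H:8]1C(F)(F)F`.

The step drawn here, read from left to right, is a 1,3-dipolar cycloaddition of an azomethine ylide to an alkene.

Partner A is `[CH2-:6]/[N+:4](C)=[CH:7]\CC`, which bears N4, C6 and C7, and partner B is `C/[CH:9]=[CH:8]/C(F)(F)F`, which bears C8 and C9. C7 carries an ethyl group, C6 is a methylene end, and N4 between them carries a methyl group. The drawing places the formal positive charge on N4 and the formal negative charge on C6. On the alkene, C8 carries the trifluoromethyl group and C9 carries a methyl group. Two bonds form, C7-C8 and C6-C9. In the same step C7-N4 drops to a single bond, and C8-C9 drops to a single bond as well. The product holds a five-membered ring with one nitrogen atom.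

The forecaster reasoned that a nonstabilized dipole of this kind would be very reactive toward an alkene bearing a trifluoromethyl group. It expected a small energy gap between the two partners and therefore a low barrier. The forecaster then argued from the charge distribution. It expected C6 to be the nucleophilic end of the dipole, with the most negative charge and no substituent. C9 should be the electrophilic carbon of the alkene, since it would be the carbon remote from the trifluoromethyl group. The forecaster concluded that C6-C9 should be the shorter of the two forming bonds at the transition state. C7-C8 would join two substituted carbons and should stay longer. The forecaster judged that a low barrier and a highly exothermic ring formation should make the transition state early, with both forming bonds still long.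

The height of the step comes next, and unless the sentence names something else, read every energy as electronic energy at ωB97M-V/def2-TZVP on geometries from B3LYP-D3(BJ)/def2-SVP in the gas phase and every barrier as measured from the complex of the two partners. Across the levels examined, the barrier in electronic energy above the complex of the two partners in the gas phase, always with the saddle point and the minima on both sides as optimised at B3LYP-D3(BJ)/def2-SVP, comes to 2.4 kcal/mol at B3LYP-D3(BJ)/def2-SVP, 2.1 kcal/mol at B3LYP-D3(BJ)/6-31G(d), 3.8 kcal/mol at ωB97X-D/def2-SVP, 6.0 kcal/mol at ωB97X-D/def2-TZVP and 4.7 kcal/mol at ωB97M-V/def2-TZVP.

The blind forecast of 8.0 kcal/mol for the barrier in electronic energy above the complex of the two partners at ωB97M-V/def2-TZVP//B3LYP-D3(BJ)/def2-SVP in the gas phase turned out 3.3 kcal/mol too high.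

The step as a whole comes out with a reaction energy of -65.2 kcal/mol between the minima at the two ends of the path, in electronic energy at ωB97M-V/def2-TZVP//B3LYP-D3(BJ)/def2-SVP in the gas phase. Among the frontier orbitals, the calculation places the HOMO of partner A at -4.1 eV at B3LYP-D3(BJ)/def2-SVP and the LUMO of partner B at -0.5 eV at B3LYP-D3(BJ)/def2-SVP. The opposite pairing involves the HOMO of partner B at -7.8 eV at B3LYP-D3(BJ)/def2-SVP and the LUMO of partner A at 0.0 eV at B3LYP-D3(BJ)/def2-SVP. The gap from the HOMO of partner A to the LUMO of partner B at B3LYP-D3(BJ)/def2-SVP, 3.6 eV, is smaller than the gap from the HOMO of partner B to the LUMO of partner A at B3LYP-D3(BJ)/def2-SVP, 7.9 eV.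

The course of the path needs stating before its geometry: the path runs in two stages through a single transition state, with no minimum between them. This transition state is the endo one, its reference group the methyl group on C9, and its reacting atoms form a ring of five atoms. The optimised structure has a C7-C8 distance of 2.69 Å at the transition state.

The forecast of 2.55 Å for C7-C8 turned out 0.14 Å too short, which counts as a hit.

Across the ring stands a C6-C9 distance of 2.45 Å.

The forecast of 2.20 Å for C6-C9 turned out 0.25 Å too short.

For scale, the path ends with a C7-C8 distance of 1.56 Å at the product end of the path and a C6-C9 distance of 1.56 Å.

The electronic structure of the saddle point can now be read, and bond orders are Wiberg bond orders in the IAO basis and charges are IAO charges, at B3LYP-D3(BJ)/def2-SVP. The forming bonds show a bond order of 0.18 for C7-C8 at the transition state and a bond order of 0.26 for C6-C9. Within the partners, the calculation has a bond order of 1.37 for C7-N4, a bond order of 1.63 for C8-C9 and a bond order of 1.30 for C6-N4. As for charge, partner A has given up 0.20 e of charge at the transition state, and partner B has taken up 0.20 e of charge at the transition state.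

Reaching this geometry has its price for each partner: the electronic distortion energy of partner B at B3LYP-D3(BJ)/def2-SVP in the gas phase, 7.8 kcal/mol, is larger than that of partner A, 6.6 kcal/mol. Opposite these costs stands an electronic interaction energy of -18.7 kcal/mol between the two distorted partners at the transition state at B3LYP-D3(BJ)/def2-SVP in the gas phase.

The remaining question is where the saddle point lies along the path. C7-C8 stands at 18% of its change in bond order at the transition state, and C6-C9 stands at 24% of its change in bond order. On average the two forming bonds stand at 21% of their change in bond order.

The blind forecast that the transition state would be early holds: this is an early transition state.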